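The forecaster could see the drawn structures, the bonds that change, the level, the medium and what was asked. What it lacked was every number of the calculation. The step in front of it is `Cl[C:5]#[N+:7][N-:1]c1ccccc1.C[Se][CH:6]=[CH2:8]>>C[Se][C@@H:6]1[C:5](Cl)=[N:7][N:1](c2ccccc2)[CH2:8]1`.

The step drawn here, read from left to right, is a 1,3-dipolar cycloaddition of a nitrile imine to an alkene.

Partner A is `Cl[C:5]#[N+:7][N-:1]c1ccccc1`, which bears N1, C5 and N7, and partner B is `[CH2:8]=[CH:6][Se]C`, which bears C6 and C8.

What do the drawings settle? In partner A the chlorine stands on C5, and C5 is triple-bonded to N7. N7 carries the positive formal charge, while N1 carries the negative formal charge and the phenyl ring. In partner B the methylseleno group stands on C6, and C6 is double-bonded to the terminal carbon C8. Two bonds form, C5-C6 and N1-C8, and a ring of five atoms closes: N1, N7, C5, C6 and C8. In the product C6-C8 drops to a single bond, and C5 and N7 are joined by a double bond. The chlorine, the methylseleno group and the phenyl ring stay on the atoms that bore them.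

How high should the barrier be? The forecaster reasoned that the chlorine on C5 would make the dipole more electrophilic and would lower the barrier. The forecaster reasoned that the phenyl on N1 would spread out the dipole and cost some reactivity. It expected a barrier from these two effects, counted from the complex of the two partners.

Which forming bond should be the shorter at the saddle point? The forecaster reasoned that the pairing of C5 with C6 and of N1 with C8 would make the transition state less strongly polarized. It expected the two new bonds to form to a fairly similar extent. It thought the electrophilic carbon of the dipole would be the more reactive site. It thought selenium would stabilize developing charge on C6. The forecaster expected C5-C6 to be a little shorter than N1-C8.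

Where on the path should the saddle point lie? The forecaster reasoned that the forming bonds would still be long there. The forecaster argued that conjugation of the dipole would already be partly lost. The forecaster concluded that the transition state would be central.

Now the calculation, and first the kind of path it describes. The path runs in one stage, and its saddle point carries a single imaginary frequency of 284i cm-1.

Which orbitals face each other across the two partners? Partner A has the HOMO of partner A at -6.1 eV at B3LYP-D3(BJ)/def2-SVP and the LUMO of partner A at -2.4 eV at B3LYP-D3(BJ)/def2-SVP. Partner B has the HOMO of partner B at -5.7 eV at B3LYP-D3(BJ)/def2-SVP and the LUMO of partner B at 0.2 eV at B3LYP-D3(BJ)/def2-SVP. The gap from the HOMO of partner B to the LUMO of partner A at B3LYP-D3(BJ)/def2-SVP, 3.3 eV, is smaller than the gap from the HOMO of partner A to the LUMO of partner B at B3LYP-D3(BJ)/def2-SVP, 6.3 eV.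

What does it cost to bring the partners into shape, and how high is the climb? The level is PBE0-D3(BJ)/def2-TZVP//B3LYP-D3(BJ)/def2-SVP in the gas phase and the energies are given in enthalpy, unless something else is named; a barrier is counted from the complex of the two partners. The electronic distortion energy of partner B at B3LYP-D3(BJ)/def2-SVP in the gas phase, 2.6 kcal/mol, is smaller than that of partner A, 9.0 kcal/mol. Set against that cost stands an electronic interaction energy of -11.6 kcal/mol between the two distorted partners at the transition state at B3LYP-D3(BJ)/def2-SVP in the gas phase. For the climb itself the calculation gives a barrier of 6.8 kcal/mol in enthalpy above the complex of the two partners at PBE0-D3(BJ)/def2-TZVP//B3LYP-D3(BJ)/def2-SVP in the gas phase. The blind forecast of 13.0 kcal/mol for the barrier in enthalpy above the complex of the two partners at PBE0-D3(BJ)/def2-TZVP//B3LYP-D3(BJ)/def2-SVP in the gas phase was 6.2 kcal/mol too high. The step as a whole carries a reaction energy in enthalpy between the minima at the two ends of the path at PBE0-D3(BJ)/def2-TZVP//B3LYP-D3(BJ)/def2-SVP in the gas phase that comes to -67.2 kcal/mol.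

How far apart are the reacting atoms at the saddle point? The optimised structure has C5-C6 at 2.33 Å at the transition state. The forecast of 2.25 Å for C5-C6 was 0.08 Å too short, which counts as a hit. For the other new bond the computed geometry has N1-C8 at 2.49 Å. The forecast of 2.38 Å for N1-C8 was 0.11 Å too short, which counts as a hit. The ring of the product closes with C5-C6 at 1.50 Å at the product end of the path and N1-C8 at 1.46 Å.

Charges are IAO charges and bond orders are Wiberg bond orders in the IAO basis, at B3LYP-D3(BJ)/def2-SVP. How far have the bonds come at the saddle point? The two forming bonds show a bond order of 0.23 for C5-C6 at the transition state and a bond order of 0.18 for N1-C8. Between the atoms already bonded in the partners stand a bond order of 2.03 for C5-N7, a bond order of 1.70 for C6-C8 and a bond order of 1.38 for N7-N1. C5-C6 has covered 22% of the way to its product bond order, and N1-C8 has covered 18% of the way to its product bond order. The motion across the saddle point divides in its own way: of the stretching of the two forming bonds in the imaginary mode, C5-C6 makes up 62%. The structure carries a synchronicity of 0.90 at the transition state. The two forming bonds have made 20% of their change in bond order on average at the transition state.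

As for the place of the saddle point on the path, the blind forecast that the transition state would be central does not hold: the saddle point is early.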